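Reading this one as a synthetic chemist, I start where the forecaster started: it had the drawn structures, the bonds that change, the level and the medium, and it had no number from the calculation. The drawing was this: `C(c1[c:7](c(CC)cc(c1)C(=O)n1cccc1)[O-:9])#N.c1([CH2:1][Br:4])ccc(F)cc1>>c1cc(F)ccc1[CH2:1][O:9][c:7]1c(C#N)cc(C(n2cccc2)=O)cc1CC.[Br-:4]`.

As drawn, the step is an SN2 attack on an alkyl halide by an aryloxide.

The substrate is an anion with its negative charge drawn on O9. O9 is bonded to ring carbon C7, and the two ring carbons next to C7 carry the ethyl group and the cyano group. The carbon opposite C7 carries a carbonyl group bonded to the nitrogen of a pyrrole ring. The fluorobenzyl bromide has Br4 on the methylene carbon C1. O9-C1 forms and C1-Br4 breaks. The products are an aryl benzyl ether and a bromide ion.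

The forecaster reasoned that O9 would attack C1 from the back while bromide left in a single concerted step. It thought that an anion and a polarizable neutral molecule would attract each other strongly. The forecaster argued that this attraction would put the electronic energy of the transition state close to that of the separate molecules. It judged the charge on O9 to be spread out by the cyano and acyl groups, and it concluded that O9 would be a weak nucleophile. It reasoned that this poor nucleophile would push the transition state up. The forecaster assumed that joining two molecules into one would cost free energy, and it reasoned that this cost would make up the barrier. It expected a weak nucleophile to give a fairly central and somewhat loose transition state. It guessed one length for O9-C1 and one for C1-Br4 from that picture.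

A neural network potential named OrbMol v2 supplied both geometries and energies. Counting starts at the isolated molecules, with gas-phase free energy (Grimme's treatment of low modes, 298 K, 1 atm), where nothing else is named.

For this step the computation finds a barrier of 20.1 kcal/mol, and the blind guess of 11.0 kcal/mol for the barrier ended up 9.1 kcal/mol too low. The two sides of the step come with a reaction energy of 15.4 kcal/mol, between the isolated, relaxed molecules of both sides. One initial conformer lies behind the barrier.

Now the bonds around the reacting carbon. GFN2-xTB provided the Wiberg bond orders and the charges. Around C1 the computed structure shows an O9-C1 bond order of 0.39 in the transition structure and a C1-Br4 bond order of 0.37. Beside them stands a C7-O9 bond order of 1.31. Across C1, the optimised structure has O9-C1-Br4 at 164° in the transition structure.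

Now the distances. The saddle point shows O9-C1 at 1.94 Å in the transition structure. The guess of 2.03 Å for O9-C1 ended up 0.09 Å too long. The product side has an O9-C1 length of 1.46 Å at the path's end. On the bromine side, the reactants have C1-Br4 at 1.98 Å at the path's reactant end. Against that stands C1-Br4 at 2.63 Å in the transition state, and the guess of 2.38 Å for C1-Br4 proved 0.25 Å too short. The potential was trained to match ωB97M-V in def2-TZVPD. The uphill reaction energy belongs to the gas phase, where nothing solvates the small halide ion; in a polar solvent such an alkylation as a rule runs downhill.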